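For the step `C[S:1](C)=O.C1CC1[C:5](=[O:2])[O:6][OH:8]>>C[S:1](C)(=O)=[O:8].C1CC1[C:5]([OH:2])=[O:6]`, which bonds are made and broken, and what does its barrier come to in two kinds of calculation?

S1-O8 and H8-O2 have to be made, and O8-H8 and O8-O6 have to be broken. The step drawn here, read from left to right, is an oxidation of a sulfoxide to a sulfone by a peracid. The barrier is computed for the neutral sulfoxide and the neutral peracid in the gas phase, so it gives no rate, and this step alone does not show how a sulfoxide compares with its sulfide. The sulfoxide `C[S:1](C)=O` is dimethyl sulfoxide: S1 carries two methyl groups and one oxygen. The peracid `[O:2]=[C:5]([O:6][OH:8])C1CC1` carries a three-membered carbon ring on C5, and C5 also bears a double bond to O2 and a single bond to O6. O6 is joined to O8, and O8 is the terminal oxygen of the peroxide chain, bonded to O6 and H8 and to nothing else. The oxygen that reaches S1 is this O8, and the hydrogen on it ends on O2. In the sulfone `C[S:1](C)(=O)=[O:8]`, S1 bears O8 as its second oxygen beside the two methyl groups. In the acid `[O:6]=[C:5]([OH:2])C1CC1`, the former H8 is bonded to O2, C5-O2 drops to a single bond and C5-O6 rises to a double bond.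

Barriers from the separated molecules, in electronic energy, in the gas phase, on geometries optimised at B3LYP-D3(BJ)/def2-SVP. This step's barrier reads 6.0 kcal/mol at B3LYP-D3(BJ)/def2-SVP and 17.7 kcal/mol at ωB97M-V/def2-TZVP, a move by +11.7 kcal/mol. Eight of ten of the 44 steps of its class computed alike show a move between +11.0 kcal/mol and +13.0 kcal/mol, with a median of +11.9 kcal/mol: this step lies inside that span. A next step of this class computed alike: its barrier at B3LYP-D3(BJ)/def2-SVP plus the class's median, give or take 1.1 kcal/mol, is what to expect at ωB97M-V/def2-TZVP: it held in eight of ten or more of these steps. 11.7 kcal/mol is this step's miss with nothing added, 0.2 kcal/mol its miss with the median added (6.0 kcal/mol gives 17.9 kcal/mol, against 17.7 kcal/mol at ωB97M-V/def2-TZVP); the second is within the allowance. This step is one of the 44 steps counted.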